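`c1cncc([C:4]2=[CH:9][CH:1]=[CH:5][C@H:8]2[SiH3:2])c1>>c1cncc([C:4]2([SiH3:2])[CH:8]=[CH:5][CH:1]=[CH:9]2)c1`

`CO[C:4]1=[CH:9][CH:1]=[CH:5][C@@H:8]1[SiH3:2]>>CO[C:4]1([SiH3:2])[CH:9]=[CH:1][CH:5]=[CH:8]1`

The pair shown is made of two reactions of a single class: from left to right as drawn, a [1,5]-sigmatropic shift of a silyl group around a cyclopentadiene ring each time.

In the 3-pyridyl member and in the methoxy member alike, a five-membered carbon ring of C4, C9, C1, C5 and C8 bears a silyl group with the silicon atom Si2. On the left-hand side of each reaction the ring is a cyclopentadiene, and Si2 is attached to C8, a ring carbon that also bears a hydrogen. On the right-hand side Si2 is attached to C4. The right-hand side has the new Si2-C4 bond, and the Si2-C8 bond is gone. C8-C5 rises to a double bond and C9-C1 rises to a double bond; C4-C9 drops to a single bond and C1-C5 drops to a single bond. The one group that is changed stands on C4: a 3-pyridyl group, bound through a ring carbon, in the 3-pyridyl member, and a methoxy group, bound through its oxygen, in the methoxy member. C4 is thus an atom whose bonds change, and on the left-hand side it is the ring neighbour of C8. On the right-hand side the changed group shares C4 with Si2.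

Reactants and products keep the structures optimised at B3LYP-D3(BJ)/def2-SVP, where their harmonic frequencies are computed as well; only the kind of energy changes; level and medium stay B3LYP-D3(BJ)/def2-SVP and the gas phase; lower means more negative or less positive, and a lower member is named only where the two differ by more than 1.0 kcal/mol; right-hand side less left-hand side, taken between the reactant and the product, each at its lowest located minimum: that is either member's reaction energy; the conditions behind a free energy are an ideal gas at 1 atm for each molecule, and 298.15 K.

In electronic energy the reaction energy of the 3-pyridyl member is 7.6 kcal/mol and that of the methoxy member 14.8 kcal/mol: a difference of 7.2 kcal/mol, and the 3-pyridyl member lies lower.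

The reaction energies in free energy are 7.7 kcal/mol (the 3-pyridyl member) and 14.6 kcal/mol (the methoxy member); the 3-pyridyl member's reaction energy is the lower of the two, by 6.9 kcal/mol.

The difference, the methoxy member's reaction energy less the 3-pyridyl member's, is itself a reaction energy: that of a formal exchange, the methoxy member's reaction run forwards and the 3-pyridyl member's run backwards.

The 3-pyridyl member's reaction energy shifts by +0.1 kcal/mol between electronic energy and free energy; the methoxy member's shifts by -0.2 kcal/mol: the difference goes from +7.2 kcal/mol to +6.9 kcal/mol, a change of 0.3 kcal/mol.

Within the class (127 counted pairs from 106 reactions), a reaction energy shifts by 0.3 kcal/mol in the median, a difference by 0.4 kcal/mol (sizes only); eight in ten differences change by 0.7 kcal/mol at most; of 108 pairs with a lower member in electronic energy, that member is still the lower in free energy in 98, the other one in none, and the call is too close in 10; this pair is part of that count.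

In the case of one more pair from this class, estimate the difference in free energy by the one in electronic energy; eight times out of ten the two lie within 0.7 kcal/mol; of the 108 ranked pairs the ranking survives in 98; single reaction energies are shifted no more than differences in this class: 0.3 kcal/mol against 0.4 kcal/mol in the median; the 0.7 kcal/mol reflects how the differences scatter, not how accurate the harmonic treatment is.

Carried over unchanged, this pair's difference would be off by 0.3 kcal/mol, within the 0.7 kcal/mol allowed; the 3-pyridyl member stays the lower member, in electronic energy and in free energy.

How often such an estimate holds was counted on some computed cases of the class; for further cases it may hold less often.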